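The ring of atoms in which the bonds change belongs to the reaction `C/[N:4]=[N+:1](\C)[N-:8]C.C1[CH:5]=[CH:6]1>>C[N:4]1[N:1](C)[N:8](C)[C@H:6]2C[C@@H:5]12`: at the transition state N4, N1 and N8 of one reactant and C5 and C6 of the other form a ring of five atoms, and its shape is exo. The nitrogen reactant, `C/[N:4]=[N+:1](\C)[N-:8]C`, is an open chain of three nitrogens, each bearing one methyl group. As drawn, N1 stands in the middle, carries the formal positive charge and is double-bonded to N4. N8, at the other end of the chain, carries the formal negative charge and is singly bonded to N1. The two formal charges cancel, so the chain is neutral overall. The carbon reactant, `[CH:6]1=[CH:5]C1`, is cyclopropene: a three-membered ring in which C5 and C6 are joined by a double bond and each bear one hydrogen, with a methylene carbon as the third ring atom. The step is a cycloaddition of the three-atom chain across C5-C6. The two ends of the chain are the atoms that bond to carbon: N4 to C5 and N8 to C6. Two bonds therefore form, N4-C5 and N8-C6, in the same step. N4-N1 drops to a single bond, and C5-C6 drops to a single bond. N1-N8 is drawn as a single bond on both sides of the arrow. The product, `C[N:4]1[C@@H:5]2C[C@@H:6]2[N:8](C)[N:1]1C`, has a five-membered ring of N4, N1, N8, C6 and C5, and this ring shares C5-C6 with the three-membered ring, which survives the reaction. Each nitrogen in the product has three single bonds and no formal charge. Energies are electronic, at B3LYP-D3(BJ)/def2-SVP; the barrier is counted from the complex of the two partners; each number in a solvent rests on single points at the gas-phase geometries and is set against the gas phase; 0.5 kcal/mol or less counts as about the same. For this cycloaddition the calculation gives a barrier of 14.2 kcal/mol in the gas phase. Acetonitrile raises the barrier by 1.0 kcal/mol in the conductor-like model and raises it by 0.8 kcal/mol in SMD. The three methyl groups stay on N4, N1 and N8 in the reaction as drawn. Toluene raises the barrier by 0.5 kcal/mol in the conductor-like model and raises it by 0.3 kcal/mol in SMD: both count as about the same as in the gas phase. Between the two solvents in the conductor-like model the barrier differs by 0.5 kcal/mol, which counts as about the same. The charges are IAO charges. The labelled atoms are N4, N1 and N8 of the nitrogen chain and C5 and C6 of the three-membered ring; at them N4-C5 and N8-C6 form, N4-N1 and C5-C6 each drop to a single bond, and N1-N8 is the remaining bond of the set. At the transition state the labelled atoms bear 0.17 e less charge, signs aside, than at the reactant end of the path. In every 100 steps computed alike whose labelled atoms bear over 0.10 e less charge, signs aside, at the transition state, acetonitrile in the conductor-like model lowers the barrier in 31, raises it in 34 and leaves it about the same in 35: this step belongs to the 34 with the higher barrier; in SMD acetonitrile raises this step's barrier.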